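What is the barrier of the step `CC(=O)N(C)[CH2:4][C:7]([N-:3][O:5][C:2](C)=O)=[O:1]>>C[C:2](=O)[O-:5].CC(=O)N(C)[CH2:4][N:3]=[C:7]=[O:1]`, and how does its number depend on the starting point of the count and on the level of theory?

Start with the reactant as drawn. N3 carries the negative charge and is bonded to two atoms, the carbonyl carbon C7 and the oxygen O5. O5 is bonded in turn to C2, the carbonyl carbon of an acetyl group. C7 holds the carbonyl oxygen O1 and the methylene carbon C4. C4 is bonded to an amide nitrogen that also bears a methyl group and a second acetyl group. One bond forms and two break: C4-N3 forms, and C4-C7 and N3-O5 break. C7-N3 rises to a double bond. On the product side, O5 stays with C2 in a carboxylate ion, and N3 stands between C4 and C7 in an isocyanate.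

The step drawn here, read from left to right, is a Lossen rearrangement of an O-acyl hydroxamate anion to an isocyanate and a carboxylate ion.

The forecaster reasoned that the N3-O5 bond is the weak link and that acetate should be an excellent leaving group. The forecaster expected the lone pair of the amide nitrogen on C4 to lower the barrier noticeably. It reasoned that the departing acetate would be stabilized by its own delocalization and by the continuum around it. The forecaster argued that giving up the weak nitrogen-oxygen single bond for a strong carbon-nitrogen double bond should make the step downhill.

Now the height of the climb. What follows is electronic energy at ωB97M-V/def2-TZVP on geometries from B3LYP-D3(BJ)/ma-def2-SVP (with p functions on hydrogen) in a conductor-like polarizable continuum model of water wherever nothing else is named, with each barrier counted from the reactant at its lowest located minimum; the geometries were optimised in that medium too. The calculation gives a barrier in electronic energy above the reactant at its lowest located minimum at ωB97M-V/def2-TZVP//B3LYP-D3(BJ)/ma-def2-SVP (with p functions on hydrogen) in a conductor-like polarizable continuum model of water that comes to 31.1 kcal/mol. The blind forecast of 21.0 kcal/mol for the barrier in electronic energy above the reactant at its lowest located minimum at ωB97M-V/def2-TZVP//B3LYP-D3(BJ)/ma-def2-SVP (with p functions on hydrogen) in a conductor-like polarizable continuum model of water came out 10.1 kcal/mol too low.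

The same saddle point also has a barrier in electronic energy above the minimum at the reactant end of the path at ωB97M-V/def2-TZVP//B3LYP-D3(BJ)/ma-def2-SVP (with p functions on hydrogen) in a conductor-like polarizable continuum model of water that comes to 30.5 kcal/mol.

Now the level of theory. With the saddle point and the minima on both sides kept as optimised at B3LYP-D3(BJ)/ma-def2-SVP (with p functions on hydrogen), the barrier in electronic energy above the reactant at its lowest located minimum in a conductor-like polarizable continuum model of water comes to 26.0 kcal/mol at B3LYP-D3(BJ)/ma-def2-SVP (with p functions on hydrogen), 23.0 kcal/mol at B3LYP-D3(BJ)/def2-TZVP, 32.0 kcal/mol at M06-2X/def2-TZVP, 28.4 kcal/mol at PBE0-D3(BJ)/def2-TZVP and 31.1 kcal/mol at ωB97M-V/def2-TZVP.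

Last comes where the step leads. The path closes with a reaction energy in electronic energy between the minima at the two ends of the path at ωB97M-V/def2-TZVP//B3LYP-D3(BJ)/ma-def2-SVP (with p functions on hydrogen) in a conductor-like polarizable continuum model of water that comes to -29.7 kcal/mol. Beside it stands a reaction energy in electronic energy between the minima at the two ends of the path at B3LYP-D3(BJ)/ma-def2-SVP (with p functions on hydrogen) in a conductor-like polarizable continuum model of water that comes to -33.5 kcal/mol. The step also has a reaction energy in electronic energy between the separate, relaxed molecules of the two sides at ωB97M-V/def2-TZVP//B3LYP-D3(BJ)/ma-def2-SVP (with p functions on hydrogen) in a conductor-like polarizable continuum model of water that comes to -25.1 kcal/mol. The blind forecast of -37.0 kcal/mol for the reaction energy in electronic energy between the separate, relaxed molecules of the two sides at ωB97M-V/def2-TZVP//B3LYP-D3(BJ)/ma-def2-SVP (with p functions on hydrogen) in a conductor-like polarizable continuum model of water came out 11.9 kcal/mol too low.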